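I start from the drawing: `CO[C:1]([C:5](C)=[CH2:2])=[CH2:8].FC[CH:3]=[O:6]>>CO[C:1]1=[C:5](C)[CH2:2][C@@H:3](CF)[O:6][CH2:8]1`. The diene `[CH2:2]=[C:5](C)[C:1](=[CH2:8])OC` has a methoxy group on C1 and a methyl group on C5. Its two methylene ends are C2 and C8. The aldehyde `[O:6]=[CH:3]CF` has a fluoromethyl group on C3, and C3 is double-bonded to O6. I read off two new bonds: C2-C3 forms and C8-O6 forms. C3-O6 drops to a single bond, and so do C2-C5 and C1-C8. C5-C1 rises to a double bond. The product `COC1=C(C)C[C@@H](CF)OC1` is a six-membered ring with one oxygen in it.

Now the one change. The second diene is `[CH2:2]=[C:5](C)[C:1](=[CH2:8])Cl`, with a chlorine on C1 where the methoxy group stood. The methyl group on C5 stays, and the aldehyde stays too. The product is then `C[C:5]1=[C:1](Cl)[CH2:8][O:6][C@H:3](CF)[CH2:2]1`. C1 itself forms neither new bond. C1 is joined directly to C8, and C8 is the end that bonds to O6. I note that and keep going.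

I ask what the change should do to the barrier. The forecaster reasoned that the methoxy group would lift the electron density of the whole diene. It thought chlorine would donate weakly and withdraw inductively. It judged that the chloro diene would be a poorer partner for the aldehyde. The forecaster expected the methoxy member to have the lower barrier, and it expected a mismatched orientation to blunt that advantage. It also guessed a size for the gap.

What follows is electronic energy at ωB97M-V/def2-TZVP on geometries from B3LYP-D3(BJ)/def2-SVP in the gas phase, with each barrier counted from the separated molecules, wherever nothing else is named. On the two barriers: the blind forecast that the methoxy member would have the lower barrier does not hold: the barrier in electronic energy above the separated molecules at ωB97M-V/def2-TZVP//B3LYP-D3(BJ)/def2-SVP in the gas phase for the chloro member, 21.1 kcal/mol, is lower than that for the methoxy member, 24.2 kcal/mol. The blind forecast of 2.0 kcal/mol for the gap by which the methoxy member would lie below the other, both barriers taken in electronic energy above the separated molecules at ωB97M-V/def2-TZVP//B3LYP-D3(BJ)/def2-SVP in the gas phase, came out 5.1 kcal/mol too large. In the calculation, the barrier in electronic energy above the separated molecules at ωB97M-V/def2-TZVP//B3LYP-D3(BJ)/def2-SVP in the gas phase of the chloro member lies 3.1 kcal/mol below that of the methoxy member.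

Now I go to the two transition states. I take the bonds one at a time. Charges are IAO charges and bond orders are Wiberg bond orders in the IAO basis, at B3LYP-D3(BJ)/def2-SVP. The changed group stands on C1, one bond from C8. The bond to ask about next is C8-O6. C8-O6 at the transition state of the methoxy member, 2.16 Å, is longer than that bond at the transition state of the chloro member, 2.08 Å.

I commit to that and move to the other end of the diene. The next bond is C2-C3, on the methyl side. C2-C3 at the transition state of the methoxy member, 1.91 Å, is shorter than that bond at the transition state of the chloro member, 2.01 Å. Now the methoxy member on its own. At the transition state of the methoxy member, C2-C3 is further along than C8-O6. Where does each saddle point sit along the path? The transition state is central in both members.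

Then the charges at the oxygen end. For O6, the charge on O6 at the transition state of the chloro member, -0.45 e, is more positive than that at the transition state of the methoxy member, -0.48 e. For C8, the charge on C8 at the transition state of the chloro member, -0.15 e, is more positive than that at the transition state of the methoxy member, -0.22 e. The other pair of atoms comes next: the two members are about the same in the charge on C2 and the charge on C3, all at the transition state.

Then the end of the step, the closed ring. The reaction energy in electronic energy between the separate, relaxed molecules of the two sides at ωB97M-V/def2-TZVP//B3LYP-D3(BJ)/def2-SVP in the gas phase for the chloro member, -32.2 kcal/mol, is lower than that for the methoxy member, -25.6 kcal/mol.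

Does the C2-C3 distance at the transition state go along with the barrier here?

In this pair the lower barrier in electronic energy above the separated molecules at ωB97M-V/def2-TZVP//B3LYP-D3(BJ)/def2-SVP in the gas phase goes with the longer C2-C3 distance at the transition state.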